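Reading this as a synthetic chemist, I begin with what the forecaster had in front of it. It could see the structures, the list of bonds that change, the level and the medium, and it could see no number from the calculation. The step as drawn is `C(OC(C)(C)C)(=O)N[C@H](C(=O)Nc1nc(-c2c(n(C)c(c2)C)C)cs1)NC[C@@]([O-:2])([NH2+:7]CCC)OC.[nH:6]1cccc[c:1]1=[O:4]>>c1c(C)n(c(C)c1-c1nc(NC([C@@H](NC(OC(C)(C)C)=O)NC[C@@]([NH:7]CCC)(OC)[OH:2])=O)sc1)C.[OH:4][c:1]1cccc[n:6]1`. As drawn, the step is a proton relay through 2-pyridone that turns a zwitterionic tetrahedral adduct into the neutral one.

The drawing can be read directly. In the substrate, one carbon bears O2, N7, a methoxy group and a methylene group. N7 carries a propyl group, a positive charge and H7, while O2 carries a negative charge. The pyridone is a six-membered ring with H6 on N6 and O4 on C1. On the right, O2 bears the former H6 and N7 has lost H7. The ring now has the former H7 on O4 and nothing on N6, and O4-C1 falls to a single bond. Two bonds form, O2-H6 and H7-O4, and two break, N7-H7 and N6-H6.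

The forecaster reasoned that a charge-separated adduct in the gas phase would be very high in energy, because only the shuttle would stabilise the charges. It expected neutralising that adduct to be strongly downhill. The forecaster thought H6 would move very easily to the strongly basic alkoxide. It judged O4 to be a good acceptor for the acidic ammonium proton. The forecaster concluded that the strong driving force would put the transition state early. It expected the ring to need little distortion. Both points should keep the barrier down.

For the two bonds that break, the forecaster pictured a concerted but asynchronous transfer. It reasoned that the alkoxide would pull H6 off N6 first. That should leave a transient pyridonate-like ring with a strongly basic O4, and that ring should then take H7 from the ammonium. The forecaster expected N6-H6 to be clearly stretched at the transition state. It expected N7-H7 to be stretched less, since that second transfer should be at an earlier stage.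

Now the calculation. Energies and coordinates were taken from OrbMol v2 (a neural network potential). Gas-phase free energy (1 atm, 298 K, low modes after Grimme) is meant, measured from the path's first minimum; in that minimum the molecules form one complex.

How high is the climb? The calculation arrives at a barrier that comes to 1.3 kcal/mol. The blind guess of 3.0 kcal/mol for the barrier turned out 1.7 kcal/mol too high. The other number on the energy side is a reaction energy of -2.8 kcal/mol between the two end minima, where the products stay together as one complex. Just one starting conformer and arrangement of the partners was followed.

Take the two bonds that form. The optimised structure shows an O2-H6 length of 1.16 Å at the transition state and H7-O4 at 1.45 Å at the saddle point. The same two bonds appear as O2-H6 at 0.99 Å at the product end and H7-O4 at 1.00 Å at the product end.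

Wiberg bond orders come from GFN2-xTB. The forming pair shows O2-H6 with a bond order of 0.50 at the saddle point and H7-O4 with a bond order of 0.22. The breaking pair shows N7-H7 with a bond order of 0.67 and N6-H6 with a bond order of 0.37. In the ring, the calculation adds O4-C1 with a bond order of 1.37.

That leaves the lengths of the two bonds that break, beginning on the substrate. Here the computation gives N7-H7 measuring 1.05 Å at the path's start, then N7-H7 at 1.11 Å at the saddle point. The guess of 1.22 Å for N7-H7 lay 0.11 Å too long.

On the pyridone, the matching figures are N6-H6 at 1.05 Å at the reactant end, then N6-H6 at 1.34 Å at the transition state. The guess of 1.45 Å for N6-H6 came out 0.11 Å too long. The potential was built to copy ωB97M-V with def2-TZVPD. To agree with DFT on steps of this kind, the energy of the saddle point was lowered by three tenths of a kcal/mol. A hydrogen bond that is not drawn joins a hydrogen on nitrogen of the substrate to O2 at the start and at the transition state.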